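`C[B:4](C)[C:7](C)(C)[C:9](C1CC1)=[O:3]`

Notes to self, boron on the move. Start with what sits around the reacting atoms. B4 carries two methyl groups and is bonded to C7. C7 carries two methyl groups of its own and is bonded to the ketone carbon C9. C9 holds the double bond to O3 and a cyclopropyl ring, three-membered as drawn. The reaction as drawn: `C[B:4](C)[C:7](C)(C)[C:9](C1CC1)=[O:3]>>C[B:4](C)[O:3][C:9](C1CC1)=[C:7](C)C`. The step drawn here, read from left to right, is a 1,3-shift of boron from carbon to oxygen in an alpha-boryl ketone.

Reading the two sides against each other: B4-O3 forms and B4-C7 breaks. C7-C9 rises to a double bond, and C9-O3 drops to a single bond. On the right, B4 hangs on O3, and C7 keeps its two methyl groups.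

From the structures alone, the forecaster pictured the lone pair on O3 attacking an empty valence orbital on B4 during the stretch of B4-C7. It assumed that the reactant could already be partly closed. The forecaster reasoned that the two methyl groups on C7 should help that bond leave. It also expected negative charge developing at C7 to spread into the carbonyl. For the energy of the whole step, the forecaster argued that a much stronger bond from boron to oxygen should more than pay for the lost carbonyl double bond. It expected the substitution at C7 to give a further push downhill.

Now the height of the climb. Unless the sentence names something else, read every energy as electronic energy at ωB97M-V/def2-TZVP on geometries from B3LYP-D3(BJ)/def2-SVP in the gas phase and every barrier as measured from the reactant at its lowest located minimum. The calculation gives an 8.6 kcal/mol barrier above the reactant at its lowest located minimum, in electronic energy at ωB97M-V/def2-TZVP//B3LYP-D3(BJ)/def2-SVP in the gas phase. The blind forecast of 11.0 kcal/mol for the barrier in electronic energy above the reactant at its lowest located minimum at ωB97M-V/def2-TZVP//B3LYP-D3(BJ)/def2-SVP in the gas phase came out 2.4 kcal/mol too high.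

Where does the count start? The minimum at the reactant end of the path is a starting point of its own, and from there the saddle point stands at a 7.1 kcal/mol barrier above the minimum at the reactant end of the path, in electronic energy at ωB97M-V/def2-TZVP//B3LYP-D3(BJ)/def2-SVP in the gas phase.

Next, the level of theory. One set of structures, the saddle point and the minima on both sides as optimised at B3LYP-D3(BJ)/def2-SVP, gives a barrier in electronic energy above the reactant at its lowest located minimum in the gas phase of 9.2 kcal/mol at B3LYP-D3(BJ)/def2-SVP, 8.5 kcal/mol at B3LYP/6-31G(d), 9.3 kcal/mol at B3LYP-D3(BJ)/6-31G(d), 9.1 kcal/mol at M06-2X/6-311+G(d,p) and 8.6 kcal/mol at ωB97M-V/def2-TZVP. Now the shifts, one at a time, each against the geometry's own level. In electronic energy in the gas phase, the change from B3LYP-D3(BJ)/def2-SVP to B3LYP/6-31G(d)//B3LYP-D3(BJ)/def2-SVP moves the barrier, counted from the reactant at its lowest located minimum, by 0.7 kcal/mol: the two values count as about the same. Then in electronic energy in the gas phase, the change from B3LYP-D3(BJ)/def2-SVP to B3LYP-D3(BJ)/6-31G(d)//B3LYP-D3(BJ)/def2-SVP moves the barrier, counted from the reactant at its lowest located minimum, by 0.1 kcal/mol: the two values count as about the same. And for the third, in electronic energy in the gas phase, the change from B3LYP-D3(BJ)/def2-SVP to M06-2X/6-311+G(d,p)//B3LYP-D3(BJ)/def2-SVP moves the barrier, counted from the reactant at its lowest located minimum, by 0.1 kcal/mol: the two values count as about the same.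

Finally, where the step leads. The calculation finds a -18.6 kcal/mol reaction energy between the reactant and the product, each at its lowest located minimum, in electronic energy at ωB97M-V/def2-TZVP//B3LYP-D3(BJ)/def2-SVP in the gas phase. The blind forecast of -30.0 kcal/mol for the reaction energy in electronic energy between the reactant and the product, each at its lowest located minimum at ωB97M-V/def2-TZVP//B3LYP-D3(BJ)/def2-SVP in the gas phase came out 11.4 kcal/mol too low. The path gives a -20.0 kcal/mol reaction energy between the minima at the two ends of the path, in electronic energy at ωB97M-V/def2-TZVP//B3LYP-D3(BJ)/def2-SVP in the gas phase. The geometry's own level gives a -22.3 kcal/mol reaction energy between the minima at the two ends of the path, in electronic energy at B3LYP-D3(BJ)/def2-SVP in the gas phase.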